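`[H]/N=C\[N:9](O)[CH2:1][O:3][CH:8]=C`

Question: what does it do to the four-membered transfer step of an N-hydroxy hemiaminal vinyl ether when the vinyl group on nitrogen is exchanged for a cis iminomethyl group?

The single change is the group on N9. In the iminomethyl (cis) member, `[H]/N=C\[N:9](O)[CH2:1][O:3][CH:8]=C`, N9 bears a carbon that is doubly bonded to a nitrogen with one hydrogen; in the vinyl member, `C=C[N:9](O)[CH2:1][O:3][CH:8]=C`, the same position holds a carbon-carbon double bond. Everything else is the same in both: the hydroxy group on N9, the methylene C1, the ether oxygen O3 and the vinyl carbon C8. The varied group therefore sits directly on a reacting atom, and on one that takes part in two of the changing bonds.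

Read from the drawn structures, the step is `[H]/N=C\[N:9](O)[CH2:1][O:3][CH:8]=C>>[O:3]=[CH2:1].[H]/N=C\[N:9](O)[CH:8]=C` for the one member and `C=C[N:9](O)[CH2:1][O:3][CH:8]=C>>[O:3]=[CH2:1].C=C[N:9](O)[CH:8]=C` for the other. N9-C8 forms, C8-O3 breaks and C1-N9 breaks, and formaldehyde is set beside a divinyl-type hydroxylamine. At the saddle point the reacting atoms N9, C1, O3 and C8 form a ring of four atoms.

What is open? How high is each barrier? How far has each bond at N9 changed at the saddle point, and what charge does N9 carry there?

For the energies, the level is B3LYP-D3/TZVP in the gas phase and the energies are given in electronic energy, unless something else is named; a barrier is counted from the reactant as the data set optimised it on its own. The energies are the RGD1 data set's own, at B3LYP-D3/TZVP; the set assigned each saddle point to its reaction with a trained classifier and reports no path followed from any of them at a DFT level; bond orders and charges are ours, at B3LYP-D3(BJ)/def2-SVP on the data set's geometries. On the barrier the result is this: from the vinyl member to the iminomethyl (cis) member the barrier in electronic energy at B3LYP-D3/TZVP in the gas phase (above the reactant as the data set optimised it on its own) goes up by 2.1 kcal/mol, from 62.4 kcal/mol to 64.5 kcal/mol.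

Now the two saddle points, and a word on terms: by bond order is meant the Wiberg bond order in the IAO basis, by charge the IAO charge, at B3LYP-D3(BJ)/def2-SVP on the data set's geometries. The new bond at the substituted nitrogen is N9-C8, and it is set against the bond that C8 gives up. In the one member, N9-C8 and C8-O3 are about equally far along at the transition state of the iminomethyl (cis) member; in the other, at the transition state of the vinyl member, N9-C8 and C8-O3 are about equally far along. The other bond at N9 is C1-N9. For the imine-bearing reactant, at the transition state of the iminomethyl (cis) member, N9-C8 is further along than C1-N9, and at the transition state of the iminomethyl (cis) member, C8-O3 is further along than C1-N9. For its all-carbon counterpart, N9-C8 is further along than C1-N9 at the transition state of the vinyl member, and C8-O3 is further along than C1-N9 at the transition state of the vinyl member. As to position, the transition state is central in both members.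

Set side by side, the two members are about the same in the share of its change in bond order that N9-C8 has made, the share of its change in bond order that C8-O3 has made, the share of its change in bond order that C1-N9 has made, the charge on C8, the charge on O3 and the charge on C1, all at the transition state. The atom that carries the varied group is the one left to ask about: the charge on N9 at the transition state of the iminomethyl (cis) member, 0.09 e, is more negative than that at the transition state of the vinyl member, 0.13 e.

Where does the step come out in energy? Here the reaction energy in electronic energy at B3LYP-D3/TZVP in the gas phase (between the molecules of the two sides, each as the data set optimised it on its own) for the vinyl member, 11.2 kcal/mol, and that for the iminomethyl (cis) member, 10.3 kcal/mol, are about the same.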